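A: Here is the step: `C[N+:7]([B-:9](F)(F)[CH2:2][CH:5]=[CH2:3])=[CH2:4]>>C[N:7]([B:9](F)F)[CH2:4][CH2:3][CH:5]=[CH2:2]`. C3-C4 forms and C2-B9 breaks.

B: What else changes in the drawing?

A: C5-C2 rises to a double bond, C3-C5 drops to a single bond, and N7-C4 drops to a single bond. The formal charges on B9 and N7 are gone in the product. As drawn, from left to right, this step is a transfer of the allyl group from boron to the imine carbon within the adduct of an allylborane with an imine, over a ring of six, giving an aminoborane.

B: What sits on the reacting atoms?

A: B9 carries two fluorine atoms and N7 carries a methyl group. C3 and C4 are both methylene ends, and C2 is the methylene group held by boron. The reactant is an open chain running C3, C5, C2, B9, N7, C4, and its two ends are the pair that have to meet.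

B: Then the open questions are these. How close have C3 and C4 come at the saddle point, and how much of C2-B9 remains? Do the two bonds change in one passage, or does an intermediate stand between them?

A: The optimised saddle point, with a single imaginary frequency of 433i cm-1, has lengths of 2.13 Å for C3-C4 and 1.89 Å for C2-B9 at the transition state.

B: What are the reference lengths at the ends of the path?

A: The boron-carbon bond starts with C2-B9 measuring 1.63 Å at the reactant end of the path. The new bond ends with C3-C4 measuring 1.54 Å at the product end of the path.

B: How far has each bond come in electronic terms?

A: The bond orders are of Wiberg's kind, in the IAO basis and the charges are IAO charges, at B3LYP-D3(BJ)/def2-SVP. C3-C4 stands at 43% of its change in bond order at the transition state, and C2-B9 stands at 37% of its change in bond order. On average the two forming and breaking bonds stand at 40% of their change in bond order, and the saddle point is central.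

B: And B9-N7, drawn single on both sides?

A: The saddle point has a B9-N7 bond order of 0.88 at the transition state.

B: Does C4 take on electrons as C3 approaches?

A: C4 carries -0.05 e on C4 at the reactant end of the path and -0.10 e on C4 at the transition state.

B: Now the passage itself. Is there an intermediate on the way?

A: In the calculation, along the path the bonds change in one stage, and along the path C3-C4 and C2-B9 change together.

B: How high is the barrier, then?

A: Energies are given in electronic energy at ωB97M-V/def2-TZVP//B3LYP-D3(BJ)/def2-SVP in the gas phase and a barrier is counted from the minimum at the reactant end of the path, unless something else is named. The path computed for this step runs through the boat saddle point. The climb to the saddle point comes out as a 14.3 kcal/mol barrier at ωB97M-V/def2-TZVP//B3LYP-D3(BJ)/def2-SVP in the gas phase, in electronic energy, above the minimum at the reactant end of the path.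

B: And where does the step end?

A: The step ends with a reaction energy of -25.3 kcal/mol at ωB97M-V/def2-TZVP//B3LYP-D3(BJ)/def2-SVP in the gas phase, in electronic energy, between the minima at the two ends of the path.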